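`CC1(c2cccnc2)C[C:8](=[O+:3][O-:5])C1`

Two methylene groups flank the reacting carbon C8 in `CC1(c2cccnc2)C[C:8](=[O+:3][O-:5])C1>>CC1(c2cccnc2)C[C:8]2(C1)[O:3][O:5]2`. The step drawn here, read from left to right, is a closure of a carbonyl oxide to a dioxirane. In the reactant, C8 is doubly bonded to O3, which carries a formal positive charge, and O3 is singly bonded to O5, which carries a formal negative charge. The carbocycle of this molecule has four ring atoms. The remaining ring carbon, bonded to both methylene groups, bears a methyl group and a pyridine ring; that ring is attached through a carbon separated from its nitrogen by one further carbon. The product is a dioxirane, with no formal charge on any atom. On its side of the step, the new bond C8-O5 forms and C8-O3 drops to a single bond; as drawn, no bond is gone. The new ring has three ring atoms and shares exactly one atom with the carbocycle, which makes the product a spiro compound. That shared atom is C8, which now bears O3, O5 and the two methylene groups. O3 and O5 are each bonded to C8 and to one another.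
Each reaction energy is taken between the reactant and the product, each at its lowest located minimum; the geometries come from B3LYP-D3(BJ)/def2-SVP and stay the same at both levels; the energies are electronic, in the gas phase. For this step the calculation gives a reaction energy of -22.1 kcal/mol at B3LYP-D3(BJ)/def2-SVP and of -26.0 kcal/mol at ωB97M-V/def2-TZVP; that is a shift of -3.9 kcal/mol. For this class (32 counted steps), shifts run from -5.9 kcal/mol to -3.8 kcal/mol in eight cases of ten, with a median of -4.6 kcal/mol; this step, not one of those counted, lies inside that span. On a further step of the class, take 4.6 kcal/mol off its reaction energy at B3LYP-D3(BJ)/def2-SVP to estimate the one at ωB97M-V/def2-TZVP, allowing 1.3 kcal/mol (how far that span reaches from its median); the margin tells how well the one level can stand in for the other in this class, not how accurate either is. On this step: -22.1 kcal/mol less 4.6 kcal/mol gives -26.7 kcal/mol; the value computed at ωB97M-V/def2-TZVP is -26.0 kcal/mol; the two values lie 0.7 kcal/mol apart, inside the margin; the rule aside, 3.9 kcal/mol separates the value at B3LYP-D3(BJ)/def2-SVP from the value at ωB97M-V/def2-TZVP.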